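`[Rh+2:3]<-1<-2<-3<-4([O:1]C(=[O:2])C(C)(C)C)(<-[cH]5[cH]1[cH-]4[cH]3[cH]25)<-[n:5]1c(nc(C(F)(F)F)cc1-c1occ[cH:4]1)NCC(C)C`

A: Across the step, the cyclopentadienyl ring and N5 of the pyrimidine stay on Rh3, the furan stays attached to the pyrimidine, and the trifluoromethyl, isobutylamino and tert-butyl groups stay where they sit.

B: Here is the whole step: `[Rh+2:3]<-1<-2<-3<-4([O:1]C(=[O:2])C(C)(C)C)(<-[cH]5[cH]1[cH-]4[cH]3[cH]25)<-[n:5]1c(nc(C(F)(F)F)cc1-c1occ[cH:4]1)NCC(C)C>>[Rh+2:3]<-1<-2<-3<-45(<-[O:1]=C([OH:2])C(C)(C)C)(<-[cH]6[cH-]1[cH]2[cH]4[cH]63)<-[n:5]1c(nc(cc1-c1[c:4]5cco1)C(F)(F)F)NCC(C)C`. What happens here is a carbon-hydrogen cleavage at rhodium in which a bound carboxylate takes the hydrogen.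

A: What sits on Rh3?

B: The ligands of Rh3 at the start include cyclopentadienyl and pivalate. N5 of the pyrimidine sits there too, and the furan hangs on the neighbouring ring carbon. At the start C4 is within reach of Rh3, a contact that is not drawn.

A: By the drawing, Rh3-C4 and H4-O2 form, and C4-H4 breaks. After the step the pivalic acid holds Rh3 through O1, and a ring runs from Rh3 through N5 and the carbons of pyrimidine and furan to C4. The system is a singly charged cation, computed without a counterion.

B: Both geometries and energies stem from a neural network potential, OrbMol v2. Take the forecast first.

A: The forecaster saw the structures, the kind of step and a remark on the starting form, and no number, and it read the metal as an electron-poor centre whose charge made H4 acidic. It reasoned that the lean of the furan C4-H4 bond toward Rh3 left little to reorganise, and that O2, free on the pivalate, was a good internal base, which argued for a modest barrier. It weighed the electron-rich furan, the comfortable ring closing at the metal and the open room around plain cyclopentadienyl against the weaker acidity of a beta furan position and a possible hydrogen bond from the amino group to the pivalate. For the energy of the step, it set the strong metal-carbon bond and the bound acid against the carboxylate hold lost in the gas phase, and it looked for an ending only slightly downhill. At the saddle point it pictured a fairly central passage with the metal-carbon bond almost made.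

B: Now the calculation. OrbMol v2 was fitted to ωB97M-V/def2-TZVPD; a small network taught at that level on like steps corrected its electronic energies. Zero-point energy is left out of the electronic energies, and a hydrogen moves in this step. Gas-phase electronic energy is meant, counted from the starting minimum. The step passes over a barrier that comes to 7.2 kcal/mol. The path began from one initial conformer. The barrier counts from the form with one free carboxylate arm, not from the chelate. The guess for the barrier, 13.0 kcal/mol, came out 5.8 kcal/mol too high.

A: Now the end of the step. Counted from the start, the final form is 10.7 kcal/mol lower. On end minus start the forecaster gave -2.0 kcal/mol, which is 8.7 kcal/mol too high.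

B: Follow the metal first. Rh3-C4 moves from 2.48 Å before the step to 2.18 Å at the saddle and to 2.02 Å after the step. For Rh3-C4 at the saddle the guess was 2.19 Å, 0.01 Å too long. Rh3-O1 is 2.03 Å before the step, 2.07 Å at the saddle and 2.13 Å after the step.

A: Then follow the hydrogen on its way across. Before the step C4-H4 is 1.08 Å, at the saddle point 1.30 Å. On C4-H4 in the transition state the forecaster said 1.36 Å, which is 0.06 Å too long. H4-O2 moves from 1.34 Å in the transition structure to 0.98 Å after the step.

B: Last come the angles. The angle C4-H4-O2 measures 169° at the saddle point. At the saddle point the angle O1-Rh3-C4 comes to 100°. The angle N5-Rh3-C4 passes from 78° at the transition state to 78° after the step.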